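`FC(F)[C:2](=[CH2:1])[N-:5][N+:6]#[C:8]c1ccccc1>>FC(F)[C:2]1=[N:5][N:6]=[C:8](c2ccccc2)[CH2:1]1`

`N#Cc1cccc([C:2](=[CH2:1])[N-:5][N+:6]#[C:8]c2ccccc2)c1>>N#Cc1cccc([C:2]2=[N:5][N:6]=[C:8](c3ccccc3)[CH2:1]2)c1`

The two reactions shown share their class: either one, taken from left to right as drawn, is a 1,5-electrocyclisation of an N-vinyl nitrile imine.

The two reactions differ in one group, the one on C2: a difluoromethyl group in the difluoromethyl member, a 3-cyanophenyl group in the 3-cyanophenyl member. On the left-hand side of each stands an open chain. C1 is a methylene end, doubly bonded to C2; C2 is singly bonded to N5, which carries a negative formal charge; N5 is bonded to N6, which carries a positive formal charge; N6 is triply bonded to C8, and C8 bears a phenyl group. On the right-hand side of each stands a five-membered ring of C1, C2, N5, N6 and C8, with no formal charges. The new bond is C8-C1, which joins the two ends of the chain and closes the ring. C2-C1 drops to a single bond. N5-C2 rises to a double bond. C8-N6, triple on the left-hand side, is a double bond on the right-hand side. The varied group sits on C2, an atom whose bonds change, on both sides of each reaction. In the difluoromethyl member the group's carbon, bearing two fluorine atoms, is bonded directly to C2. In the 3-cyanophenyl member a ring carbon of the group is bonded to C2, and the cyano group stands further off, at the third position of that ring, two ring bonds from the carbon attached to C2.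

Lower means more negative or less positive, and a lower member is named only where the two differ by more than 1.0 kcal/mol; the four numbers rest on the structures optimised in the gas phase; both reaction energies are defined alike: the difference between the reactant and the product, each at its lowest located minimum, with the left-hand side subtracted; only the medium changes; the reaction energies stay electronic and at B3LYP-D3(BJ)/def2-SVP. For the reaction energy in the gas phase the calculation returns -38.7 kcal/mol for the difluoromethyl member and -41.3 kcal/mol for the 3-cyanophenyl member; the two differ by 2.6 kcal/mol, with the 3-cyanophenyl member the lower. In a conductor-like polarizable continuum model of toluene the reaction energy of the difluoromethyl member is -40.3 kcal/mol and that of the 3-cyanophenyl member -43.0 kcal/mol, so that the 3-cyanophenyl member lies 2.7 kcal/mol lower. Run the 3-cyanophenyl member's reaction forwards and the difluoromethyl member's backwards, on paper: the energy of that exchange is the 3-cyanophenyl member's reaction energy less the difluoromethyl member's. The step from the gas phase to the conductor-like model of toluene changes the reaction energy of the difluoromethyl member by -1.6 kcal/mol and that of the 3-cyanophenyl member by -1.7 kcal/mol; the difference was -2.6 kcal/mol and becomes -2.7 kcal/mol: a change of 0.1 kcal/mol. For this class the count runs over 86 pairs, which draw on 59 reactions: a pair's difference changes by a median of 0.3 kcal/mol, against 1.7 kcal/mol for a reaction energy alone, both as sizes; in eight pairs out of ten the change is 0.5 kcal/mol or less; 54 pairs can be ranked in the gas phase, and in the conductor-like model of toluene the ranking is unchanged in 49, reversed in none and lost, as too close, in 5; the pairs counted for the class include this pair. On a further pair from this class, the difference in the conductor-like model of toluene can be put equal to the one in the gas phase, a rule that is off by 0.5 kcal/mol or less eight times out of ten; in 49 of the 54 ranked pairs the lower member stays the same; single reaction energies are shifted at least twice as much, 1.7 kcal/mol against 0.3 kcal/mol in the median; the accuracy of the continuum model is not what these counts test. The rule, applied to this pair, misses by 0.1 kcal/mol, within the 0.5 kcal/mol allowed; and the 3-cyanophenyl member keeps the lower reaction energy from the gas phase to the conductor-like model of toluene.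

How often such an estimate holds was counted on some computed cases of the class; for further cases it may hold less often.

The gas-phase reaction energies are better taken from ωB97M-V/def2-TZVP, which on the same geometries gives -50.5 kcal/mol for the difluoromethyl member and -51.6 kcal/mol for the 3-cyanophenyl member.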